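`[Ru:4]<-1([Cl:1])([Cl:2])(<-[C]2N(C=CN2c2c(C)cccc2C)c2c(C)cccc2C)(<-[CH:6](=[CH2:5]1)C[C@@H](O)[C@H]1CC[C@H]2CC(C([C@]21O)=C)=O)=[CH:3]c1ccc(cc1)F`

Our organic partner is a terminal alkene, C5-C6, at the end of a side chain on a fused carbocycle that carries a ketone, an exocyclic methylene and alcohol groups, and it sits side-on on Ru4. The same metal holds C3, a carbene carbon bearing a para-fluorophenyl group. Here is the step: `[Ru:4]<-1([Cl:1])([Cl:2])(<-[C]2N(C=CN2c2c(C)cccc2C)c2c(C)cccc2C)(<-[CH:6](=[CH2:5]1)C[C@@H](O)[C@H]1CC[C@H]2CC(C([C@]21O)=C)=O)=[CH:3]c1ccc(cc1)F>>[Ru:4]1(<-[C]2N(C=CN2c2c(cccc2C)C)c2c(cccc2C)C)([Cl:2])([Cl:1])[C@H:3](c2ccc(cc2)F)[CH2:5][C@H:6]1C[C@H]([C@@H]1[C@@]2(O)[C@H](CC(C2=C)=O)CC1)O`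

At the start Ru4 carries a dixylyl imidazolylidene carbene and two chloride ligands. What happens here is the closure of a four-membered ring from a ruthenium carbene and a bound alkene. In the drawing C3-C5 forms; the side-on hold of the alkene gives way to a bond from C6 to Ru4. It is not drawn, but at the end C5 is in contact with Ru4. The neural network potential OrbMol v2 gave both energies and geometries; OrbMol v2 aims to copy ωB97M-V/def2-TZVPD, and a small network trained at that level on like steps corrected both geometries and energies. All three points were computed as singlets.

The forecaster was given the drawing, the kind of step, the method and a note on the starting form, and no number. The forecaster reasoned that the strongly donating imidazolylidene, opposite the bound alkene, pushed electron density through the metal and favoured a tight ring, with the chlorides bending only modestly. It judged that the step carried little charge separation and needed no ligand loss, and it therefore expected a low barrier. It reasoned that the bare terminal methylene C5 could reach C3 with little crowding, while the fluorophenyl group on C3 and the chain on C6 lay on opposite faces and had to avoid the xylyl rings. It expected the fluorophenyl group to lose conjugation as C3 pyramidalized, which added to the barrier and took from the driving force, and it gave the para fluorine only a minor role. It judged that contacts from the remote hydroxyl groups largely cancelled between start and end. It concluded that the sigma bond gain slightly outweighed the ring strain and lost conjugation, and it placed the saddle point moderately central.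

Barriers are counted from the first minimum, in gas-phase electronic energy. The calculation found a saddle point 1.3 kcal/mol above the start. The path began from one initial conformer. The guess of 6.0 kcal/mol for the barrier was 4.7 kcal/mol too high. The second minimum sits 4.8 kcal/mol below the first, and the product form faces 6.1 kcal/mol for the reverse step. The guess for the end minus the start, -3.0 kcal/mol, lay 1.8 kcal/mol too high. In one direction, forward or back, the barrier lies near the error of the method. Zero-point energy is left out of the electronic energies. The remaining steps of the cycle were not calculated.

Where does the new bond stand at the transition state? C3-C5 moves from 2.13 Å at the transition state to 1.57 Å in the product form. The forecast of 2.10 Å for C3-C5 in the transition structure was 0.03 Å too short. Turning to the other ring contacts, Ru4-C6 moves from 2.13 Å at the transition state to 1.94 Å in the product form, and at the transition state Ru4-C5 is 2.28 Å, in the product form 2.20 Å. In the reactant form C6-C5 is 1.36 Å, at the saddle point 1.41 Å, in the product form 1.59 Å. Ru4-C3 is 1.84 Å in the reactant form, 1.86 Å in the transition structure and 1.97 Å in the product form. The angle C3-Ru4-C6 reads 98° in the transition state, against 111° in the reactant form and 87° in the product form. Finally, in the reactant form the angle Cl1-Ru4-Cl2 is 170°, at the saddle point 172°, in the product form 175°.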